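`c1ccc([N+:7](=[CH2:2])[O-:6])cc1.Cl[C:8]#[CH:9]`

Notes to self, nitrone step. N7 carries three things: a phenyl ring, the oxygen O6 and the methylene end C2. N7 has the formal positive charge and O6 the formal negative one. On the partner, C8 bears the chlorine and C9 a hydrogen, and a triple bond joins them. As drawn: `c1ccc([N+:7](=[CH2:2])[O-:6])cc1.Cl[C:8]#[CH:9]>>Cl[C:8]1=[CH:9][O:6][N:7](c2ccccc2)[CH2:2]1`. Two bonds form, C2-C8 and O6-C9. C2-N7 drops to a single bond and C8-C9 ends up as a double bond. The product ring has five atoms: C2, C8, C9, O6 and N7, with the chlorine still on C8 and the phenyl still on N7. The step drawn here, read from left to right, is a 1,3-dipolar cycloaddition of a nitrone to an alkyne.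

A forecaster would ask how the partners line up. The forecaster reasoned that chlorine should lower the frontier orbitals of the alkyne. It reasoned that the nucleophilic oxygen should want the terminal carbon C9, which would leave the chlorinated C8 for C2. The forecaster judged that this direction should add no mismatch to the barrier. The forecaster expected the alkyne to be a bit slower than an alkene because its linear geometry would have to bend. The forecaster reasoned that trading two pi bonds for two sigma bonds should make the step exothermic. It judged that the gain would be moderate with no fused ring created.

Time to put energies on it. What follows is electronic energy at ωB97M-V/def2-TZVP on geometries from B3LYP-D3(BJ)/def2-SVP in the gas phase, with each barrier counted from the separated molecules, wherever nothing else is named. For the climb to the saddle point, the calculation gives a barrier of 10.7 kcal/mol above the separated molecules, in electronic energy at ωB97M-V/def2-TZVP//B3LYP-D3(BJ)/def2-SVP in the gas phase. The blind forecast of 14.0 kcal/mol for the barrier in electronic energy above the separated molecules at ωB97M-V/def2-TZVP//B3LYP-D3(BJ)/def2-SVP in the gas phase was 3.3 kcal/mol too high.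

Swapping the level of theory is the next thing to check. On the geometries optimised at B3LYP-D3(BJ)/def2-SVP, the saddle point's and those of the minima on both sides, the barrier in electronic energy above the separated molecules in the gas phase comes to 5.7 kcal/mol at B3LYP-D3(BJ)/def2-SVP, 10.3 kcal/mol at B3LYP/6-31G(d), 10.9 kcal/mol at ωB97X-D/6-311+G(d,p) and 10.7 kcal/mol at ωB97M-V/def2-TZVP. Two shifts are worth writing down. In electronic energy in the gas phase, the change from B3LYP-D3(BJ)/def2-SVP to B3LYP/6-31G(d)//B3LYP-D3(BJ)/def2-SVP raises the barrier, counted from the separated molecules, by 4.6 kcal/mol. Then the second one: in electronic energy in the gas phase, the change from B3LYP-D3(BJ)/def2-SVP to ωB97X-D/6-311+G(d,p)//B3LYP-D3(BJ)/def2-SVP raises the barrier, counted from the separated molecules, by 5.2 kcal/mol.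

Now where the step leads. The path ends with a -51.6 kcal/mol reaction energy between the minima at the two ends of the path, in electronic energy at ωB97M-V/def2-TZVP//B3LYP-D3(BJ)/def2-SVP in the gas phase. The geometry's own level has a -50.7 kcal/mol reaction energy between the minima at the two ends of the path, in electronic energy at B3LYP-D3(BJ)/def2-SVP in the gas phase. The step also carries a -57.2 kcal/mol reaction energy between the separate, relaxed molecules of the two sides, in electronic energy at ωB97M-V/def2-TZVP//B3LYP-D3(BJ)/def2-SVP in the gas phase. The blind forecast of -38.0 kcal/mol for the reaction energy in electronic energy between the separate, relaxed molecules of the two sides at ωB97M-V/def2-TZVP//B3LYP-D3(BJ)/def2-SVP in the gas phase was 19.2 kcal/mol too high.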